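Let us put the reaction on the board: `C[C:2](C)=[S+:4][O-:9].C[Si](C)(C)[C:3]#[CH:6]>>C[Si](C)(C)[C:3]1=[CH:6][C:2](C)(C)[S:4][O:9]1`. On the left, C2 carries two methyl groups and is double-bonded to S4, and S4 carries O9. On the right stands a terminal alkyne, with a hydrogen on C6 and a trimethylsilyl group on C3. The second reaction has a methyl group on C3, and everything else stays as drawn: `C[C:2](C)=[S+:4][O-:9].C[C:3]#[CH:6]>>C[C:2]1(C)[S:4][O:9][C:3](C)=[CH:6]1`. We are changing a group directly on C3, an atom that gains a bond as O9-C3 forms. C2-C6 forms at the other alkyne carbon.

From these structures one would expect the filled orbital of the dimethyl partner to feed the empty orbital of the alkyne. The forecaster reasoned that a methyl group on the alkyne would push that empty orbital up, while a trimethylsilyl group would pull it down. The forecaster reasoned that C2-C6 would run ahead of O9-C3, and it expected the silicon on C3 to stabilise the negative character developing there. The forecaster judged that the size of the trimethylsilyl group would be a minor penalty against a small attacking oxygen atom. The forecaster expected the trimethylsilyl member to have the lower barrier, and it guessed a figure for the gap.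

Barriers are counted from the separated molecules; unless something else is named they are given in electronic energy, in the gas phase, at ωB97M-V/def2-TZVP//B3LYP-D3(BJ)/def2-SVP. The blind forecast that the trimethylsilyl member would have the lower barrier holds: the barrier in electronic energy above the separated molecules at ωB97M-V/def2-TZVP//B3LYP-D3(BJ)/def2-SVP in the gas phase for the trimethylsilyl member, 21.2 kcal/mol, is lower than that for the methyl member, 23.6 kcal/mol. On the size of the gap, the blind forecast of 2.0 kcal/mol for the gap by which the trimethylsilyl member would lie below the other, both barriers taken in electronic energy above the separated molecules at ωB97M-V/def2-TZVP//B3LYP-D3(BJ)/def2-SVP in the gas phase, came out 0.4 kcal/mol too small, which counts as a hit. Across the one change on C3, the calculation finds that the barrier in electronic energy above the separated molecules at ωB97M-V/def2-TZVP//B3LYP-D3(BJ)/def2-SVP in the gas phase of the trimethylsilyl member lies 2.4 kcal/mol below that of the methyl member.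

Now we look at each transition state, where the reacting atoms form a ring of five atoms. Starting at C3, the optimised structures tell us that O9-C3 at the transition state of the methyl member, 2.26 Å, is shorter than that bond at the transition state of the trimethylsilyl member, 2.40 Å. At the terminal carbon, C2-C6 at the transition state of the methyl member, 2.15 Å, is longer than that bond at the transition state of the trimethylsilyl member, 2.05 Å.

How far have the two forming bonds come? The bond orders are of Wiberg's kind, in the IAO basis, at B3LYP-D3(BJ)/def2-SVP. In the computed structures, the mean share of their change in bond order that the two forming bonds have made at the transition state of the methyl member, 30%, and that at the transition state of the trimethylsilyl member, 33%, are about the same. At the transition state of the trimethylsilyl member, O9-C3 is less advanced than C2-C6. On how evenly the two bonds change, the synchronicity at the transition state of the trimethylsilyl member, 0.69, is smaller than that at the transition state of the methyl member, 0.78. Seen along the path, the transition state is early in both members. Where the step ends, the computed energies say that the reaction energy in electronic energy between the separate, relaxed molecules of the two sides at ωB97M-V/def2-TZVP//B3LYP-D3(BJ)/def2-SVP in the gas phase for the methyl member, -48.9 kcal/mol, is lower than that for the trimethylsilyl member, -41.0 kcal/mol.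

Does the C2-C6 distance at the transition state go along with the barrier here?

In this pair the lower barrier in electronic energy above the separated molecules at ωB97M-V/def2-TZVP//B3LYP-D3(BJ)/def2-SVP in the gas phase goes with the shorter C2-C6 distance at the transition state.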